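Start with the bonds that have to be made in `Cl/[CH:6]=[CH:8]/[CH:2]=[CH2:5].C[C:3](C)=[CH:9]C=O>>C[C:3]1(C)[C@@H:6](Cl)[CH:8]=[CH:2][CH2:5][C@H:9]1C=O`: C5-C9 forms and C6-C3 forms. Now read the drawing again and tell me what happens to the old double bonds. C5-C2 drops to a single bond, C8-C6 drops to a single bond, and C9-C3 drops to a single bond. C2-C8 rises to a double bond. As drawn, from left to right, this step is a Diels-Alder reaction.

What does each partner bring? `[CH2:5]=[CH:2]/[CH:8]=[CH:6]/Cl` carries chlorine on C6 and has a methylene end at C5. `C[C:3](C)=[CH:9]C=O` carries two methyl groups on C3 and a formyl group on C9. Follow the atoms C3, C6, C8, C2, C5 and C9 round and you close a ring of six atoms in `C[C:3]1(C)[C@H:9](C=O)[CH2:5][CH:2]=[CH:8][C@@H:6]1Cl`, with chlorine on C6 and formyl on C9. The saddle point on the way there is endo, and s-cis at the carbonyl group on C9.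

So how high is the barrier? And when you say "the barrier", which number do you mean, given that one saddle point can be quoted in several ways? Keep both questions open while you fix your convention. What follows is electronic energy at ωB97M-V/def2-TZVP on geometries from B3LYP-D3(BJ)/def2-SVP in the gas phase, with each barrier counted from the separated molecules, wherever nothing else is named. The calculation gives a 21.3 kcal/mol barrier at ωB97M-V/def2-TZVP//B3LYP-D3(BJ)/def2-SVP in the gas phase, in electronic energy, above the separated molecules.

Does that number stay put when you keep the structures and change the level? On the geometries optimised at B3LYP-D3(BJ)/def2-SVP, the saddle point's and those of the minima on both sides, the barrier in electronic energy above the separated molecules in the gas phase comes to 14.6 kcal/mol at B3LYP-D3(BJ)/def2-SVP, 15.5 kcal/mol at B3LYP-D3(BJ)/6-31G(d), 17.3 kcal/mol at M06-2X/6-31G(d) and 21.3 kcal/mol at ωB97M-V/def2-TZVP. What does the move away from the geometry's own level do? From B3LYP-D3(BJ)/def2-SVP to B3LYP-D3(BJ)/6-31G(d)//B3LYP-D3(BJ)/def2-SVP the barrier, counted from the separated molecules, moves by 0.9 kcal/mol: the two values count as about the same; both barriers are in electronic energy in the gas phase. And the next move? From B3LYP-D3(BJ)/def2-SVP to M06-2X/6-31G(d)//B3LYP-D3(BJ)/def2-SVP the barrier, counted from the separated molecules, rises by 2.7 kcal/mol; both barriers are in electronic energy in the gas phase.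

Where does the step lead? The step shows a -34.4 kcal/mol reaction energy at B3LYP-D3(BJ)/def2-SVP in the gas phase, in electronic energy, between the minima at the two ends of the path. The step has a -39.8 kcal/mol reaction energy at ωB97M-V/def2-TZVP//B3LYP-D3(BJ)/def2-SVP in the gas phase, in electronic energy, between the minima at the two ends of the path.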